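`[BH3-:9][NH3+:7].C1C[C:8](=[O:6])CCO1`

On seeing the two molecules, the forecaster thought of a double transfer of hydrogen through one cyclic arrangement of B9, H9, C8, O6, H7 and N7. The reaction as drawn is `[BH3-:9][NH3+:7].C1C[C:8](=[O:6])CCO1>>[BH2:9][NH2:7].C1C[CH:8]([OH:6])CCO1`. Read from the structures alone, B9-H9 breaks and H9-C8 forms, while H7-N7 breaks and H7-O6 forms. The forecaster reasoned that a polarity match would bring this about: the hydrogen on boron was pictured as electron-rich and would go to a carbon that it judged electron-poor, and the hydrogen on nitrogen was expected to go to the oxygen for the opposite reason. The forecaster argued that the shift of H9 onto carbon would carry the main part of the electronic reorganisation, so that B9-H9 should be clearly stretched at the saddle point. H7-N7, by contrast, was expected to be only slightly elongated and still recognisably a bond. On the height of the barrier, the forecaster reasoned that the ring alkyl groups would make C8 less electrophilic than a formyl carbon, and that the remote ether oxygen would offset this only in part. The forecaster assumed that the step would release energy and that this would pull the proton part toward the reactant side. The hydride part was thought to have gone further, and the forecaster concluded that the transition state would be central.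

Before the results are taken up, the two molecules need names: partner A is `[BH3-:9][NH3+:7]`, which bears H9, H7, N7 and B9, and partner B is `[O:6]=[C:8]1CCOCC1`, which bears O6 and C8. Geometry comes first. At the start of the path the optimised structures have B9-H9 measuring 1.23 Å at the reactant end of the path and H7-N7 measuring 1.04 Å. For the boron-bound hydrogen, the saddle point shows B9-H9 measuring 1.35 Å at the transition state. On this distance, the forecast of 1.42 Å for B9-H9 is 0.07 Å longer than the calculated value and counts as a hit. The nitrogen-bound hydrogen is the next to be located, and the calculation finds H7-N7 measuring 1.18 Å. The forecast of 1.10 Å for H7-N7 is 0.08 Å shorter than the calculated value and counts as a hit. The two new contacts complete the set, with H7-O6 measuring 1.31 Å and H9-C8 measuring 1.42 Å.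

Lengths alone do not say how much bonding has been exchanged, and a further convention is needed for that: the charges are IAO charges and the bond orders are of Wiberg's kind, in the IAO basis, at B3LYP-D3(BJ)/def2-SVP. In these terms, the bond order of H7-N7 at the transition state, 0.56, and that of B9-H9, 0.54, are about the same. The forming bonds appear with a bond order of 0.34 for H7-O6 at the transition state and a bond order of 0.39 for H9-C8. The carbonyl bond and the boron-nitrogen bond also respond, with a bond order of 1.35 for C8-O6 and a bond order of 0.93 for B9-N7. Expressed as progress, B9-H9 has covered 45% of the way to its product bond order, and H7-N7 has covered 32% of the way to its product bond order. For the proton's two bonds, at the transition state, H7-O6 and H7-N7 are about equally far along. The analysis further yields a synchronicity of 0.90 at the transition state, and along the path the bonds change in one stage. Over all four bonds, on average the four forming and breaking bonds stand at 38% of their change in bond order at the transition state. As to where the saddle point lies between the two sides, the blind forecast that the transition state would be central does not hold: the transition state is early.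

Charge moves between the molecules as well: partner A has given up 0.21 e of charge at the transition state. On oxygen the computed values are a charge of -0.42 e on O6 at the reactant end of the path and a charge of -0.54 e on O6 at the transition state.

The energies remain, and their convention must be fixed beforehand: barriers are counted from the separated molecules; unless something else is named they are given in electronic energy, in the gas phase, at B3LYP-D3(BJ)/def2-TZVP//B3LYP-D3(BJ)/def2-SVP. The overall change from one side of the equation to the other is a reaction energy in electronic energy between the separate, relaxed molecules of the two sides at B3LYP-D3(BJ)/def2-TZVP//B3LYP-D3(BJ)/def2-SVP in the gas phase that comes to -19.7 kcal/mol. What it costs to bring the two molecules into the shapes they have at the saddle point, and what their contact returns, is given by a decomposition at the level of the geometry: the 23.1 kcal/mol of electronic energy to distort partner A, the 15.4 kcal/mol of electronic energy to distort partner B and the electronic interaction energy of -39.4 kcal/mol between them add up to the barrier of -0.9 kcal/mol in electronic energy above the separated molecules at B3LYP-D3(BJ)/def2-SVP in the gas phase. Of the two costs, the electronic distortion energy of partner B at B3LYP-D3(BJ)/def2-SVP in the gas phase, 15.4 kcal/mol, is smaller than that of partner A, 23.1 kcal/mol. With the larger basis set on the same geometries, the calculation arrives at a 2.7 kcal/mol barrier in electronic energy above the separated molecules at B3LYP-D3(BJ)/def2-TZVP//B3LYP-D3(BJ)/def2-SVP in the gas phase. Against that value, the blind forecast of 25.0 kcal/mol for the barrier in electronic energy above the separated molecules at B3LYP-D3(BJ)/def2-TZVP//B3LYP-D3(BJ)/def2-SVP in the gas phase lies 22.3 kcal/mol over the calculated value.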